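`C[C:9](O)([C:7]#N)[C:4](C)(C)[OH:8]`

Bonds at C9, C7, C4 and O8 have to be made and broken in `C[C:9](O)([C:7]#N)[C:4](C)(C)[OH:8]>>C[C:9](O)=[C:4](C)C.N#[C:7][OH:8]`: which ones are they, and how high is the barrier of this step?

The bonds that change in this step: a carbon-oxygen bond forms, a carbon-carbon bond breaks, a carbon-oxygen bond breaks and a carbon-carbon single bond becomes a double bond; the members of its class, steps that start from one molecule, drawn from two public data sets and recomputed here, share this pattern. For the class it counts which bonds change and which of them share an atom, nothing else in the molecule; no member has more than 10 non-hydrogen atoms.

The reactant is built on two neighbouring carbons, C9 and C4, joined by a single bond. C9 bears a methyl group, a hydroxyl group and the cyano group, whose carbon is C7, triple-bonded to nitrogen. C4 bears two methyl groups and the hydroxyl group whose oxygen is O8. Of the four reacting atoms, only O8 bears a hydrogen. In this step C9-C7 breaks, C4-O8 breaks, O8-C7 is the new bond, and C9-C4 rises to a double bond. At the saddle point, C9, C7, O8 and C4 form a ring of four atoms. The products are two molecules. One is an enol, in which C9 now bears a methyl group and a hydroxyl group beside its double bond, and C4 bears two methyl groups. The other is cyanic acid, in which C7 now bears O8 as well as the triple-bonded nitrogen.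

One level throughout, B3LYP-D3(BJ)/def2-SVP, gas phase, geometries and harmonic frequencies included; in this class one molecule passes through the saddle point; each barrier is taken from the minimum at the reactant end of the path. The energy that vibrations keep at absolute zero, the zero-point energy, differs between starting point and saddle point: that difference is added to the electronic barrier. -2.2 kcal/mol: that is the correction of this step, whose barrier is 66.2 kcal/mol in electronic energy and 64.0 kcal/mol with zero-point energy. Counted over 325 of the class's steps, the correction has a median of -3.1 kcal/mol; the middle four fifths reach from -4.3 kcal/mol to -2.0 kcal/mol; the step told here lies inside that range. With 3.1 kcal/mol taken off, the electronic barrier met the barrier with zero-point energy within 1.2 kcal/mol in at least four of five counted steps; the same serves for a further step of the class. Checked on this step itself: 63.1 kcal/mol from the rule, 64.0 kcal/mol from the calculation, a distance of 0.9 kcal/mol, inside the margin.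

How often such an estimate holds was counted on some computed cases of the class; for further cases it may hold less often.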